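`[RhH2+:5]<-1<-2(<-[CH2:8]=[CH:3]2C[O:6]c2ccc(C(Nc3cccc(n3)Cl)=O)cc2)(<-[OH:1]C)<-[P:7](CC[P:2]1(C)C)(C)C`

The organic partner is an allyl aryl ether. Its alkene C3-C8 sits side-on on Rh5, and C3 carries the methylene that leads through O6 to a benzene ring, whose para position holds an amide to a chloropyridine. You asked what it costs to bring H5 from the metal onto that alkene, and the answer begins with the drawing: `[RhH2+:5]<-1<-2(<-[CH2:8]=[CH:3]2C[O:6]c2ccc(C(Nc3cccc(n3)Cl)=O)cc2)(<-[OH:1]C)<-[P:7](CC[P:2]1(C)C)(C)C>>[RhH+:5]<-1(<-[P:7](C)(C)CC[P:2]1(C)C)([C@H:3]([CH3:8])C[O:6]c1ccc(C(Nc2nc(ccc2)Cl)=O)cc1)<-[OH:1]C`

Arrows in the drawing mark atoms through which ligands lend electrons to the metal, and arrows from neighbouring carbons stand together for one side-on hold. What happens here is a hydride shift from a cationic rhodium dihydride to the end carbon of a bound alkene. Besides the alkene, Rh5 carries H5 and another hydride. At the start Rh5 carries bis(dimethylphosphino)ethane and methanol, with P2 and P7 as the donor atoms and H1 on the methanol oxygen. Behind both geometries and energies stands the neural network potential OrbMol v2. The system holds one positive charge in all, with no counterion. At the start the alkene is already lined up with the bond from Rh5 to H5. One arrangement of the ligands was computed. A forecaster then judged the step blind, given a note on the starting form, the drawing and the kind of step, with no number in hand.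

The forecaster saw an electron-poor cationic rhodium centre that held the alkene weakly, mainly through donation from the alkene into the metal, and judged the alkene already activated, with little reorganisation needed. It took the compact, strongly donating diphosphine to keep enough electron density on the metal to support the forming alkyl without crowding it, and it set methanol aside as a weak, labile donor whose H1 might touch O6 or the hydride without changing much. As H5 went to C8 and the metal slid onto C3, the forecaster saw a branched, more hindered alkyl, though it reasoned that the electron-withdrawing aryloxymethyl group made C3 a reasonable carbon for rhodium and that O6 could chelate weakly. It charged some energy for the branching and the lost side-on hold, yet it still thought the shift easy, as hydride insertions at cationic late metals tended to have low barriers. It called the step exothermic or nearly neutral, which pointed to a fairly early saddle point with a strong remaining metal-hydrogen contact. It therefore pictured Rh5-H5 stretching only moderately, with H5 bridging toward C8.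

Now for the calculation. OrbMol v2 imitates ωB97M-V/def2-TZVPD; a small network taught at that level on similar steps corrected the electronic energies. Every energy below rests on that correction. Barriers count from the starting minimum, as gas-phase electronic energy. The shift takes a climb of 5.5 kcal/mol to the saddle point. A single initial conformer lies behind the barrier. The guess of 7.0 kcal/mol for the barrier ended up 1.5 kcal/mol too high. Electronic energies hold no zero-point energy, while a hydrogen moves in this step. End minus start is -0.5 kcal/mol, too little to call one the lower.

Turn now to the atoms. At the end of the drawing, C3 is bonded to Rh5 and C8 has become a methyl group, with the chain through O6 unchanged. C8-H5 forms, and Rh5-H5 and Rh5-C8 pass into an agostic contact. Though it is not drawn, at the end H5 and C8 are still held by Rh5, an agostic contact. Follow the moving hydrogen first. C8-H5 is 1.18 Å after the step. No length is given for C8-H5 in the transition structure, where the method is less certain. Rh5-H5 is 1.59 Å before the step, 1.62 Å in the transition structure and 1.86 Å after the step. The guess for Rh5-H5 in the transition state, 1.67 Å, came out 0.05 Å too long. Next, follow the carbons. Rh5-C8 moves from 2.26 Å before the step to 2.23 Å at the saddle point and to 2.32 Å after the step. Rh5-C3 is 2.15 Å at the saddle and 2.07 Å after the step. At the saddle point C3-C8 stands at 1.42 Å; it is 1.38 Å before the step and 1.50 Å after the step. The phosphorus atoms move as well. At the transition state Rh5-P7 reads 2.32 Å; it is 2.35 Å before the step and 2.22 Å after the step. At the transition state Rh5-P2 comes to 2.31 Å; it is 2.26 Å before the step and 2.36 Å after the step. Methanol keeps its place through all of this. The contact H1···O6 stays at 2.0 Å throughout. Only this one step of the cycle was calculated.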